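Which ring of atoms carries the bonds that change? At the saddle point of the step `C[CH:3]([CH2:1][CH:4]=O)[CH2:2]N>>C[CH:3]=[CH2:1].N[CH2:2][CH:4]=O`, the reacting atoms C1, C2, C3 and C4 form a ring of four atoms.

Sorted by what happens to the bonds, this step stands with steps that start from one molecule, from two public data sets, recomputed at one level, in which likewise a carbon-carbon bond forms, two carbon-carbon bonds break and a carbon-carbon single bond becomes a double bond. The sorting looks at the changing bonds and at which of them share an atom, at nothing beyond in the molecule; the members hold up to 10 non-hydrogen atoms.

What is the reactant? The molecule `C[CH:3]([CH2:1][CH:4]=O)[CH2:2]N` is one open chain with an aldehyde group at one end and a primary amino group at the other. All four reacting atoms are carbons, and the chain links them in the order C4, C1, C3, C2. C4 is the aldehyde carbon, with its oxygen and one hydrogen. C1 is a methylene group. C3 is the branching carbon, with a methyl group and one hydrogen. C2 is a methylene group that bears the nitrogen.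

Which bonds are lost? C1-C4 breaks: this is the bond between the aldehyde carbon and its methylene neighbour. C3-C2 breaks: this is the bond between the branching carbon and the methylene group at the amino end.

What is new? C2-C4 forms, and it joins the carbon bearing the amino group to the aldehyde carbon in aminoacetaldehyde, `NCC=O`. C3-C1 rises to a double bond. Propene, `[CH2:1]=[CH:3]C`, is the second product, with C1 as its methylene end and C3 bearing the methyl group.

B3LYP-D3(BJ)/def2-SVP for energies, geometries and harmonic frequencies alike, an ideal gas at 298.15 K and 1 atm; in this class one molecule passes through the saddle point, and barriers count from the minimum at the reactant end of the path. From electronic to Gibbs free energy a barrier adds three changes: zero-point energy, thermal enthalpy, and entropy times minus the temperature. In electronic energy the barrier is 86.2 kcal/mol, in free energy 83.8 kcal/mol: this step's correction comes to -2.4 kcal/mol. Counted over 406 of the class's steps, the correction has a median of -2.1 kcal/mol; the middle four fifths reach from -3.5 kcal/mol to -1.0 kcal/mol; the step told here lies inside that range. For a further step of the class: its electronic barrier less 2.1 kcal/mol, margin 1.4 kcal/mol: enough in at least four of five counted steps. For this step the median correction gives 84.1 kcal/mol, the computed barrier 83.8 kcal/mol: a gap of 0.3 kcal/mol, inside the margin.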